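The bonds that must break in `C[Si](C)(C)C[C@H:1]1[CH:5]=[CH:9][CH2:3][N:4]=[N:8]1>>C[Si](C)(C)C/[CH:1]=[CH:5]\[CH:9]=[CH2:3].[N:4]#[N:8]` are C1-N8 and C3-N4, and no pair of atoms that stands apart in the reactant is joined in the products. What has to be made is bond order: C1-C5 rises to a double bond, C9-C3 rises to a double bond and N4-N8 rises to a triple bond. C5-C9 drops to a single bond. As drawn, the reactant has a six-membered ring, running C1, C5, C9, C3, N4, N8 and back to C1. C1 is a stereocentre that carries one hydrogen and the trimethylsilylmethyl group, and it is bonded to N8 and to C5. C3 is a methylene carbon bonded to C9 and N4. C5 and C9 are the two carbons of the ring's carbon-carbon double bond, and each carries one hydrogen. N4 and N8 share the nitrogen-nitrogen double bond, which has C3 on one side and C1 on the other. Each ring atom has two ring bonds, and all six ring bonds change. The ring opens into two fragments. N4 and N8 leave as a molecule of dinitrogen, and the four carbons C1, C5, C9 and C3 remain as an open chain, the conjugated diene `[CH2:3]=[CH:9]/[CH:5]=[CH:1]\C[Si](C)(C)C`. In it the double bonds lie between C1 and C5 and between C9 and C3, with C3 as a methylene end and the trimethylsilylmethyl group on C1. The C1-C5 double bond is drawn cis: the trimethylsilylmethyl group and C9 stand on one side of it. C1 ceases to be a stereocentre. No hydrogen changes its carbon in this step. The two breaking bonds differ as drawn: C1-N8 lies at the substituted carbon, C3-N4 at the methylene carbon. The step takes one reactant to two products through one saddle point. Each number in a solvent rests on single points at the gas-phase geometries, in electronic energy at B3LYP-D3(BJ)/def2-SVP, and is set against the gas phase; the barrier is counted from the minimum at the reactant end of the path; up to 0.5 kcal/mol counts as about the same. For this step the calculation finds a barrier of 10.9 kcal/mol in the gas phase. Acetonitrile raises the barrier by 2.2 kcal/mol in the conductor-like model and raises it by 2.8 kcal/mol in SMD. Toluene raises the barrier by 1.2 kcal/mol in the conductor-like model and raises it by 1.5 kcal/mol in SMD. Of the two solvents in the conductor-like model, acetonitrile gives the higher barrier, by 1.0 kcal/mol. Charges are IAO charges. The labelled atoms are the ring atoms as drawn, C1, C5, C9, C3, N4 and N8: at them C1-N8 and C3-N4 break, C1-C5 and C9-C3 rise to double bonds, N4-N8 rises to a triple bond and C5-C9 drops to a single bond. At the transition state the labelled atoms bear about as much charge, signs aside, as at the reactant end of the path. Of every 100 steps computed alike whose labelled atoms bear about as much charge, signs aside, at the transition state, acetonitrile in the conductor-like model lowers the barrier in 51, leaves it about the same in 33 and raises it in 16: this step is one of the 16 with the higher barrier; in SMD acetonitrile raises this step's barrier.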